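Which bonds have to be made and broken in `C/[CH:3]=[C:7](N)\[CH:6]=[CH:8]/O>>C[CH:3]1[CH:8](O)[CH:6]=[C:7]1N`, between C3, C7, C6 and C8? Sorted by what happens to the bonds, this step stands with steps that start from one molecule, from a public data set, recomputed alike, in which likewise a carbon-carbon bond forms, a carbon-carbon single bond becomes a double bond and two carbon-carbon double bonds become single bonds. The class takes in which changing bonds share an atom and leaves out all else in a structure; in size the members go up to 10 non-hydrogen atoms. The bond you have to make is C8-C3, and it joins the two ends of a chain of four carbons. What do you have to break? No bond is lost outright: C7-C3 drops to a single bond, C8-C6 drops to a single bond, and C7-C6 rises to a double bond. What is the reactant, then? It is an open-chain conjugated diene, with its two double bonds at C3-C7 and C6-C8 and a single bond between them at C7-C6. Which groups sit on the reacting atoms? C3 carries a methyl group and a hydrogen, C7 an amino group, C6 a hydrogen, and C8 a hydroxyl group and a hydrogen. You can read the C8 end as an enol and the C7 end as an enamine. And the product? It is a cyclobutene, a four-membered ring closed by the new bond, with one double bond in it. C3 now bears its methyl group and C8 its hydroxyl group on saturated ring carbons, each with one hydrogen, and the amino group stands on the alkene carbon C7. Gas phase, electronic energies, barriers from the minimum at the reactant end of the path; the geometries come from B3LYP-D3(BJ)/def2-SVP. This step's barrier reads 53.0 kcal/mol at B3LYP-D3(BJ)/def2-SVP and 55.1 kcal/mol at ωB97M-V/def2-TZVP, a move by +2.1 kcal/mol. For that change the class's median is +1.2 kcal/mol over 388 steps computed alike; eight of ten lie between -0.1 kcal/mol and +2.5 kcal/mol; this step lies inside that span. The class's median move, +1.2 kcal/mol, is smaller than the allowance, so it is the allowance that counts; for a next step computed alike expect the barrier at ωB97M-V/def2-TZVP within 1.3 kcal/mol of its barrier at B3LYP-D3(BJ)/def2-SVP plus the class's median: it held in eight of ten or more of these steps. Left as it stands, this step's 53.0 kcal/mol at B3LYP-D3(BJ)/def2-SVP lies 2.1 kcal/mol from its barrier at ωB97M-V/def2-TZVP; once the median is added the distance is 0.9 kcal/mol (the sum: 54.2 kcal/mol): within the allowance. This step belongs to the 388 steps counted.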